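Let's start with what the forecaster had in hand: the structures, the bonds that change, the level and the medium, and not one number from the calculation. No energy and no distance were visible. You are in the same seat now, so here is the reaction: `N(=C1/S/C(=C\c2ccccn2)C(N1CC)=O)/[c:5]1ccc[c:9](C(O)=O)[cH:4]1.[CH3:6]>>[C@@H:4]1([C:9](C(=O)O)=CC=C[C:5]1/N=C1/N(CC)C(/C(S1)=C/c1ncccc1)=O)[CH3:6]`.

The step is an addition of a small carbon radical to a ring carbon of a six-membered aromatic ring.

What can you read off the drawing? The methyl carbon is C6, and the ring carbon it attacks is C4. C4 carries a hydrogen and has two ring neighbours: C5, which bears the imino nitrogen, and C9, which bears the carboxyl group. C4-C6 forms and no bond breaks. In the product, C5-C4 and C9-C4 drop to single bonds.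

How high should the barrier be? The forecaster reasoned that disrupting the aromatic ring would cost energy. It expected a real barrier even for a step that releases energy. The forecaster argued that C4 should be an unusually favourable site because both substituted carbons would carry spin in the adduct. It reasoned that the carboxyl group could delocalise the unpaired electron and would suit a mildly nucleophilic radical. The forecaster thought that the imino nitrogen could share spin too. It expected a twist of that group to limit the effect. The forecaster concluded that these effects should lower the barrier relative to plain benzene.

And the geometry? The forecaster reasoned that a step releasing energy should have an early transition state. It expected the forming C4-C6 bond to be long there.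

Now let's turn to the calculation. Behind structures and energies stands the neural network potential OrbMol v2. The measure is gas-phase electronic energy, from the separated molecules.

How high is the step, then? The computation finds a barrier of 5.5 kcal/mol; the blind forecast of 7.0 kcal/mol for the barrier turned out 1.5 kcal/mol too high. The path started from one initial conformer.

What about the whole step? Here you get a reaction energy of -22.3 kcal/mol, between the separate, relaxed molecules of both sides.

Next, look at the ring bonds on either side of the attacked carbon. One of them shows C5-C4 measuring 1.39 Å at the reactant end of the path, then C5-C4 at 1.41 Å in the transition structure and C5-C4 at 1.50 Å at the path's product end. Its partner on the carboxyl side has C9-C4 of length 1.39 Å at the reactant end, then C9-C4 at 1.41 Å in the transition structure and C9-C4 at 1.50 Å at the path's product end.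

What of the new bond? Here you read C4-C6 at 1.55 Å at the product end. Next to it stands C4-C6 at 2.23 Å in the transition structure; the forecast of 2.30 Å for C4-C6 was 0.07 Å too long. The potential mimics ωB97M-V/def2-TZVPD. The energy of the separated reactants was raised by four tenths of a kcal/mol, to agree with DFT on steps of this kind.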